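In the step `n1(c(n(C(=O)c2cc(ccc2)C)c2cc(Br)c[n:2]c12)=O)C(=C)C.C[CH2:6][Br:8]>>O=C(c1cc(ccc1)C)n1c(=O)n(C(=C)C)c2[n+:2](cc(Br)cc12)[CH2:6]C.[Br-:8]`, the new bond N2-C6 forms and the bond C6-Br8 breaks. The change drawn is a halide displacement at carbon by the ring nitrogen of a pyridine-type heteroarene. N2 belongs to a six-membered ring fused to a five-membered ring that holds two other nitrogens and a carbonyl group. One neighbour of N2 is a ring carbon bearing hydrogen; the other is a fusion carbon, bonded to the ring nitrogen that carries the isopropenyl group. A ring bromine stands on the carbon next but one to N2, and a methyl-substituted benzoyl group sits on the other nitrogen of the five-membered ring. C6 is a methylene carbon bearing a methyl group and Br8. In the product N2 bears the ethyl group and Br8 stands alone as bromide.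

What does the bromoethane bring to the step? Its optimised structure shows a C6-Br8 distance of 1.96 Å at the reactant end of the path. And what do the three reacting atoms look like at the saddle point? The structure there has lengths of 1.93 Å for N2-C6 and 2.59 Å for C6-Br8 at the saddle point, with an angle N2-C6-Br8 of 160° in the transition structure. Here, bond orders (Wiberg) and charges were computed with GFN2-xTB. How far has each bond changed at that saddle point? The calculation returns a bond order of 0.38 for N2-C6 at the saddle and a bond order of 0.48 for C6-Br8. Which partner supplies electrons? In the computed structure, the substrate has given up charge at the saddle point, and the bromoethane has taken up charge at the saddle point. On the other side of the saddle point, the ethyl group on the ring shows N2-C6 measuring 1.50 Å at the path's product end.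

How high is the barrier? Both geometries and energies stem from the neural network potential OrbMol v2. For what comes next, counting starts at the complex of the two partners, in gas-phase electronic energy, unless noted. The step requires a barrier that comes to 38.2 kcal/mol. The path started from a single starting conformer. The potential aims to copy ωB97M-V/def2-TZVPD.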